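`C/[CH:7]=[CH:3]/[CH:2]=[CH:8]/Cl.C1CC([CH:4]=[O:9])C1`

Two bonds have to be made here, C7-C4 and C8-O9, and the reaction as drawn is `C/[CH:7]=[CH:3]/[CH:2]=[CH:8]/Cl.C1CC([CH:4]=[O:9])C1>>C[C@H:7]1[CH:3]=[CH:2][C@@H:8](Cl)[O:9][C@@H:4]1C1CCC1`.

As drawn, from left to right, this step is a hetero-Diels-Alder reaction of a diene with a heterodienophile.

The open chain on the left carries a methyl group on C7 and a chlorine on C8, with double bonds at C7-C3 and C2-C8 and a single bond at C3-C2 between them. The partner is an aldehyde with a cyclobutyl group on C4. On the right side the C4-O9 bond drops to a single bond. C7-C3 and C2-C8 each drop to a single bond, and C3-C2 rises to a double bond. C7, C3, C2, C8, O9 and C4 make up a ring of six atoms in the product, with the chlorine on C8 and the cyclobutyl group on C4, each carbon bonded to O9.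

For anyone planning this step, the thing to settle is the cost of getting across. The calculation offers one saddle point, where the reacting atoms form a ring of six atoms in an exo arrangement, with cyclobutyl as the reference group. That structure and the minima on both sides were optimised at B3LYP-D3(BJ)/def2-SVP in gas phase, and every other level is a single point on those same geometries. What does each other level do to the barrier? How high is the barrier at each level? What is the reaction energy at each?

Before any numbers, unless the sentence names something else, read every energy as electronic energy at B3LYP-D3(BJ)/def2-SVP in the gas phase and every barrier as measured from the separated molecules.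

Begin with the level built on a new functional and a new basis set: going from B3LYP-D3(BJ)/def2-SVP to M06-2X/def2-TZVP//B3LYP-D3(BJ)/def2-SVP, in electronic energy in the gas phase, raises the barrier, counted from the separated molecules, by 4.9 kcal/mol. Two further levels share a functional and differ in basis set. For the first of the two, going from B3LYP-D3(BJ)/def2-SVP to ωB97X-D/6-311+G(d,p)//B3LYP-D3(BJ)/def2-SVP, in electronic energy in the gas phase, raises the barrier, counted from the separated molecules, by 4.9 kcal/mol. For the second, going from B3LYP-D3(BJ)/def2-SVP to ωB97X-D/def2-SVP//B3LYP-D3(BJ)/def2-SVP, in electronic energy in the gas phase, raises the barrier, counted from the separated molecules, by 3.3 kcal/mol.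

Now the barriers themselves, in that order of levels. Keeping the structures of the saddle point and of the minima on both sides as B3LYP-D3(BJ)/def2-SVP gave them, the barrier in electronic energy above the separated molecules in the gas phase is 21.9 kcal/mol at B3LYP-D3(BJ)/def2-SVP, 26.8 kcal/mol at M06-2X/def2-TZVP, 26.8 kcal/mol at ωB97X-D/6-311+G(d,p) and 25.2 kcal/mol at ωB97X-D/def2-SVP.

The energy of the whole step comes next, level by level. The calculation has a reaction energy of -30.6 kcal/mol in electronic energy between the separate, relaxed molecules of the two sides at B3LYP-D3(BJ)/def2-SVP in the gas phase. Beside it stands a reaction energy of -30.5 kcal/mol in electronic energy between the separate, relaxed molecules of the two sides at M06-2X/def2-TZVP//B3LYP-D3(BJ)/def2-SVP in the gas phase. Then comes a reaction energy of -31.3 kcal/mol in electronic energy between the separate, relaxed molecules of the two sides at ωB97X-D/6-311+G(d,p)//B3LYP-D3(BJ)/def2-SVP in the gas phase. The last entry is a reaction energy of -35.9 kcal/mol in electronic energy between the separate, relaxed molecules of the two sides at ωB97X-D/def2-SVP//B3LYP-D3(BJ)/def2-SVP in the gas phase.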